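How high is the barrier when a cobalt hydride passes its hydrogen to a terminal alkene? Here is the step, on a cobalt complex of an allyl ether whose far end is a piperidine with a methyl on nitrogen and a chlorophenyl group on the ring.

`[CoH:4]<-1(<-[C-:3]#[O+])(<-[CH2:5]=[CH:1]1COC[C@H]1CN(CC[C@@H]1c1ccc(Cl)cc1)C)(<-[C-]#[O+])<-[C-]#[O+]>>[Co:4](<-[C-]#[O+])([CH2:5][CH2:1]COC[C@@H]1[C@H](CCN(C1)C)c1ccc(cc1)Cl)(<-[C-]#[O+])<-[C-:3]#[O+]`

The alkene carbons are C5, the terminal methylene, and C1, which carries the ether arm. The drawing shows an insertion of an alkene into a cobalt-hydrogen bond that gives the linear alkyl. On the metal sit the hydride H4 and the alkene, held side-on through C1 and C5. At the start Co4 bears three carbon monoxide ligands. At the start C3 stands opposite H4 on Co4, and at the end it stands beside H4. The alkene starts lined up with the bond from Co4 to H4. C1-H4 forms while Co4-H4 and Co4-C1 turn into an agostic contact. OrbMol v2 (a neural network potential) produced the energies and coordinates; OrbMol v2 imitates ωB97M-V/def2-TZVPD, and a small network trained at this level on like steps corrected both geometries and energies. The complex was computed as a singlet at all three points.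

The forecaster saw the structures, the type of step, the method and a remark on the start, and no number. It read the metal as electron-rich but well back-bonded, and it reasoned that the carbonyls left the hydrogen weakly held and mobile. The forecaster judged that little reorganisation was needed, mainly rotation and slippage of the alkene toward C5, and it expected a very easy transfer of H4 to C1. It added a slight cost for delivering hydrogen to the substituted carbon, and it placed the barrier somewhat above that of bare ethene. It treated the piperidine and chlorophenyl groups as distant spectators, and it judged that the amine and the ether oxygen were not positioned to help at the saddle. The forecaster reasoned that the product lost the alkene's donation but gained a strong metal-carbon bond and a carbon-hydrogen bond, with a neighbouring carbon-hydrogen bond able to fold in and the ether oxygen perhaps offering chelation, and it expected a moderately downhill step. With a low barrier and a downhill energy, it expected an early to middling saddle, with the metal-hydrogen bond only modestly stretched and the forming bond still long, as the metal kept a strong hold on the hydrogen.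

Values are gas-phase electronic energy, measured from the first minimum. The answer to the opening question is a 2.6 kcal/mol barrier. A single starting conformer lies behind the barrier. The guess of 5.0 kcal/mol for the barrier lay 2.4 kcal/mol too high. A barrier that comes to 6.8 kcal/mol for the way back completes the profile. The step ends 4.2 kcal/mol below its start. For end minus start the guess came to -9.0 kcal/mol, 4.8 kcal/mol too low.

The moving hydrogen comes next. C1-H4 is 1.64 Å in the transition structure and 1.17 Å after the step. On C1-H4 at the saddle point the forecaster gave 1.72 Å, which is 0.08 Å too long. Co4-H4 moves from 1.48 Å through 1.50 Å in the transition structure to 1.74 Å. For Co4-H4 at the saddle point the guess came to 1.52 Å, 0.02 Å too long. Co4-C1 is 2.22 Å before the step, 2.14 Å at the transition state and 2.23 Å after the step. The alkene carbons and their hold on the metal tell the rest of the story. Co4-C5 moves from 2.08 Å in the transition structure to 1.96 Å after the step. Before the step C1-C5 is 1.36 Å, at the transition state 1.40 Å, after the step 1.50 Å. The shape of the saddle point sits in its angles. At the saddle point the angle C5-Co4-H4 comes to 88°, and at the saddle point the angle Co4-H4-C1 comes to 86°.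

In the product drawing C5 alone is bonded to Co4, and C1 has become a methylene carrying the ether arm. It is not drawn, but at the end H4 and C1 are still held by Co4, an agostic contact. The piperidine and the chlorophenyl group stay untouched through the step.

Anyone planning from this note needs its limits in view. In one direction, forward or back, the barrier is near the error of the method. Zero-point energy is missing from the electronic energies, while a hydrogen moves in this step. Forms with the ligands rearranged were not computed. No other reactive group of the molecule was tried. The calculation did not choose which carbon ends on cobalt; the drawing set it.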